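How far along its path does the saddle point of this ring-opening loss of dinitrogen lie, and where does that place the step among others of its kind?

At the reactant end of the path, before any bond has started to change, the step is drawn as `CC(=O)OC[C:2]1=[CH:7][C@@H:6](C)[N:1]=[N:8][CH2:4]1>>CC(=O)OC[C:2](/[CH:7]=[CH:6]/C)=[CH2:4].[N:1]#[N:8]`. The step drawn here, read from left to right, is a retro-Diels-Alder loss of dinitrogen from a 3,6-dihydropyridazine to a diene.

The reactant is one molecule, `CC(=O)OC[C:2]1=[CH:7][C@@H:6](C)[N:1]=[N:8][CH2:4]1`. It holds one six-membered ring, made of four carbons and two nitrogens. Going round this ring, N1 is double-bonded to N8, N8 is joined to C4, and C4 is joined to C2. C2 is double-bonded to C7, C7 is joined to C6, and C6 closes the ring at N1. The two nitrogens therefore stand side by side, and each is bonded to one ring carbon.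

The two carbons that hold the nitrogens are not alike as drawn. C4 is a ring methylene carbon with two hydrogens and no substituent. C6 carries one hydrogen and a methyl group, and it is a stereocentre in the reactant. The remaining two ring carbons form the alkene. C7 carries one hydrogen, and C2 carries the acetoxymethyl group, in which a methylene carbon links C2 through oxygen to the acetyl part of the ester. This ester-bearing group thus sits on C2, directly next to C4 and C7, and two bonds away from C6.

Two bonds break: C6-N1 and C4-N8. Both ring nitrogens leave as one molecule, `[N:1]#[N:8]`, in which N8-N1 has risen to a triple bond. The remaining four ring carbons stay connected as a chain. Within this chain, C6-C7 rises to a double bond, C2-C4 rises to a double bond, and C7-C2 drops to a single bond.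

The carbon product is the diene `CC(=O)OC[C:2](/[CH:7]=[CH:6]/C)=[CH2:4]`. In it, C4 is a terminal methylene end, C2 still carries the acetoxymethyl group, and C6 still carries its methyl group. C6 is now an alkene carbon and no longer a stereocentre, and the C6-C7 double bond is drawn trans.

At B3LYP-D3(BJ)/def2-SVP in the gas phase: electronic energies, counted from the minimum at the reactant end of the path; a bond's progress is the share made of its change in Wiberg bond order between the path's two ends. 8.7 kcal/mol up to the saddle point, -32.7 kcal/mol from end to end of the path. The saddle point in numbers: C6-N1 1.87 Å (bond order 0.55) and C4-N8 1.79 Å (bond order 0.62). At the saddle point the two breaking bonds have come 38% of their way on the mean; its class, 274 steps computed alike, has a median of 38%, with eight of ten from 35% to 41%: this step lies inside that span. Of these steps the half with a reaction energy of -31.5 kcal/mol or under has its saddle points at a median of 38%, the other half at 39%: within a point of each other: in this class the two halves do not part; this step is of the more downhill half. Three classes, computed alike and ordered by their median reaction energies, each with that median and, behind it, the median of how far the bonds have come at its saddle points: this step's own class, 274 steps: -31.5 kcal/mol, 38%; 43 steps of the kind a retro-Diels-Alder loss of an alkene from a bicyclooctadiene to an arene: -10.3 kcal/mol, 50%; 45 steps of the kind a loss of dihydrogen from a cyclohexa-1,4-diene to an arene: -3.4 kcal/mol, 47%. Eight of ten or more of the steps of this step's class keep within 3 points of its median; allow for as much on a next step of the class.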